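Which bonds change in `Clc1ccc([C:9]([CH:2]=[C:7]=[O:1])=[O:8])cc1.C[C:5]#[C:10]C>>C[c:5]1[o:8][c:9](-c2ccc(Cl)cc2)[cH:2][c:7](=[O:1])[c:10]1C`, and how high is the barrier of this step?

Two bonds have to be made, O8-C5 and C7-C10. Every pair of atoms bonded in the reactants stays bonded in the product, and the remaining work is a change of bond orders. In `[O:1]=[C:7]=[CH:2][C:9](=[O:8])c1ccc(Cl)cc1` the reacting chain runs O1, C7, C2, C9, O8. C7 is the ketene carbon, joined to O1 by a double bond and to C2 by another. C2 carries the one hydrogen of the chain and a single bond to C9. C9 is a carbonyl carbon, with a double bond to O8, and it bears the chlorophenyl group. The partner `C[C:5]#[C:10]C` offers C5 and C10, joined by a triple bond, each bearing a methyl group; the labels record which of these carbons meets which atom of the chain.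

O8 bonds to C5 and C7 bonds to C10, which ties the chain to the triple bond at both places. The product `C[c:5]1[o:8][c:9](-c2ccc(Cl)cc2)[cH:2][c:7](=[O:1])[c:10]1C` is a six-membered ring with one oxygen. Going round it from that oxygen, one passes O8, C9, C2, C7, C10 and C5. O1 stands outside the ring as the carbonyl oxygen on C7. To reach this structure, C5-C10 drops to a double bond, C2-C7 drops to a single bond, O8-C9 drops to a single bond and C9-C2 rises to a double bond. The hydrogen stays on C2, which is a ring carbon between C9 and C7. What remains is the height of the barrier of this step.

Each number in a solvent rests on single points at the gas-phase geometries, in electronic energy at B3LYP-D3(BJ)/def2-SVP, and is set against the gas phase; the barrier is counted from the complex of the two partners; up to 0.5 kcal/mol counts as about the same. For this step the calculation finds a barrier of 20.8 kcal/mol in the gas phase. The conductor-like model raises the barrier by 0.5 kcal/mol in acetonitrile and raises it by 0.2 kcal/mol in toluene: both count as about the same as in the gas phase. SMD raises the barrier by 0.5 kcal/mol in acetonitrile and lowers it by 0.4 kcal/mol in toluene: both count as about the same as in the gas phase. Between the conductor-like model and SMD the barrier differs most for toluene: by 0.6 kcal/mol, SMD's being the lower. Charges are IAO charges. The labelled atoms are the ketene oxygen O1, the ketene carbons C7 and C2, the carbonyl carbon C9 with its oxygen O8, and the triple-bond carbons C5 and C10; at them O8-C5 and C7-C10 form, C9-C2 rises to a double bond, O8-C9 and C2-C7 drop to single bonds, C5-C10 drops to a double bond, and O1-C7 is drawn double on both sides. At the transition state the labelled atoms bear about as much charge, signs aside, as at the reactant end of the path. In every 100 steps computed alike whose labelled atoms bear about as much charge, signs aside, at the transition state, acetonitrile in the conductor-like model lowers the barrier in 46, raises it in 18 and leaves it about the same in 36: this step belongs to the 36 with about the same barrier; in SMD acetonitrile leaves this step's barrier about the same.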